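Here are the bonds to watch in `CCOc1cccc[c:3]1[O:9]/[CH:1]=[N:6]/C>>CCOc1cccc[c:3]1[N:6](C)[CH:1]=[O:9]`: C3-N6 forms and C3-O9 breaks. In the same step, O9-C1 rises to a double bond and C1-N6 drops to a single bond. Read the drawing with me: the ring carbon C3 starts out joined to O9 and ends up joined to N6, the methyl group stays on N6, and the ethoxy group stays on its own ring carbon throughout. As drawn, from left to right, this step is a Chapman rearrangement.

How high is the barrier of this step? And when you quote that barrier, which number do you mean, given that one saddle point can carry several? Which kind of energy, which level, which medium?

What follows is electronic energy at ωB97M-V/def2-TZVP on geometries from B3LYP-D3(BJ)/def2-SVP in the gas phase wherever nothing else is named, with each barrier counted from the reactant at its lowest located minimum. On that footing, the climb to the saddle point comes out as a 47.6 kcal/mol barrier in electronic energy above the reactant at its lowest located minimum at ωB97M-V/def2-TZVP//B3LYP-D3(BJ)/def2-SVP in the gas phase. Hold on to that figure, because from here on you are looking at one saddle point quoted in different ways.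

Now walk from one kind of energy to the next. Zero-point energy comes first, with a 45.7 kcal/mol barrier in electronic energy with zero-point energy above the reactant at its lowest located minimum at ωB97M-V/def2-TZVP//B3LYP-D3(BJ)/def2-SVP in the gas phase. Enthalpy is your next stop, and there the calculation has a 45.7 kcal/mol barrier in enthalpy above the reactant at its lowest located minimum at ωB97M-V/def2-TZVP//B3LYP-D3(BJ)/def2-SVP in the gas phase. Free energy in its harmonic form brings a 45.8 kcal/mol barrier in free energy (harmonic, 1 atm) above the reactant at its lowest located minimum at ωB97M-V/def2-TZVP//B3LYP-D3(BJ)/def2-SVP in the gas phase.

What do we mean by treating low modes after Grimme? Each vibration's entropy is placed between that of a harmonic oscillator and that of a free rotor, the softer the vibration the closer to the rotor, while zero-point energy and enthalpy stay harmonic. With that treatment you get a 45.8 kcal/mol barrier in free energy (low modes after Grimme, 1 atm) above the reactant at its lowest located minimum at ωB97M-V/def2-TZVP//B3LYP-D3(BJ)/def2-SVP in the gas phase. Change the standard state, and the harmonic treatment brings a 45.8 kcal/mol barrier in free energy (harmonic, 1 M) above the reactant at its lowest located minimum at ωB97M-V/def2-TZVP//B3LYP-D3(BJ)/def2-SVP in the gas phase. The treatment after Grimme, at that standard state, brings a 45.8 kcal/mol barrier in free energy (low modes after Grimme, 1 M) above the reactant at its lowest located minimum at ωB97M-V/def2-TZVP//B3LYP-D3(BJ)/def2-SVP in the gas phase.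

Next, keep the structures and change the method. What does each one give? Keeping the structures of the saddle point and of the minima on both sides as B3LYP-D3(BJ)/def2-SVP gave them, the barrier in electronic energy above the reactant at its lowest located minimum in the gas phase is 46.1 kcal/mol at B3LYP-D3(BJ)/def2-SVP, 46.0 kcal/mol at B3LYP-D3(BJ)/6-31G(d), 50.5 kcal/mol at M06-2X/6-31G(d), 45.6 kcal/mol at PBE0-D3(BJ)/def2-SVP and 47.6 kcal/mol at ωB97M-V/def2-TZVP. And how does each stand against the level that made the geometries? Going from B3LYP-D3(BJ)/def2-SVP to B3LYP-D3(BJ)/6-31G(d)//B3LYP-D3(BJ)/def2-SVP, in electronic energy in the gas phase, moves the barrier, counted from the reactant at its lowest located minimum, by 0.1 kcal/mol, which counts as about the same. Next, going from B3LYP-D3(BJ)/def2-SVP to M06-2X/6-31G(d)//B3LYP-D3(BJ)/def2-SVP, in electronic energy in the gas phase, raises the barrier, counted from the reactant at its lowest located minimum, by 4.4 kcal/mol. Then, going from B3LYP-D3(BJ)/def2-SVP to PBE0-D3(BJ)/def2-SVP//B3LYP-D3(BJ)/def2-SVP, in electronic energy in the gas phase, moves the barrier, counted from the reactant at its lowest located minimum, by 0.5 kcal/mol, which counts as about the same.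

What happens when you surround the molecule with a continuum? Take one solvent under two models: going from the gas phase to a conductor-like polarizable continuum model of acetonitrile at B3LYP-D3(BJ)/def2-SVP, in electronic energy, moves the barrier, counted from the reactant at its lowest located minimum, by 0.6 kcal/mol, which counts as about the same, and going from the gas phase to the SMD (solvation model based on density) continuum model of acetonitrile at B3LYP-D3(BJ)/def2-SVP, in electronic energy, moves the barrier, counted from the reactant at its lowest located minimum, by 0.7 kcal/mol, which counts as about the same. Now the second solvent, again under two models: going from the gas phase to a conductor-like polarizable continuum model of toluene at B3LYP-D3(BJ)/def2-SVP, in electronic energy, moves the barrier, counted from the reactant at its lowest located minimum, by 0.4 kcal/mol, which counts as about the same, and going from the gas phase to the SMD (solvation model based on density) continuum model of toluene at B3LYP-D3(BJ)/def2-SVP, in electronic energy, moves the barrier, counted from the reactant at its lowest located minimum, by 0.6 kcal/mol, which counts as about the same.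

Where does the step lead? It leads to `CCOc1ccccc1N(C)C=O`. The step has a reaction energy of -22.7 kcal/mol in electronic energy between the minima at the two ends of the path at B3LYP-D3(BJ)/def2-SVP in the gas phase. The same path has a reaction energy of -20.0 kcal/mol in electronic energy between the minima at the two ends of the path at ωB97M-V/def2-TZVP//B3LYP-D3(BJ)/def2-SVP in the gas phase.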